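Which bonds change in the step `COc1ccc([C:5]#[N+:8][S-:1])cc1.C[C:7]1=[CH:9]C1>>COc1ccc([C:5]2=[N:8][S:1][C@@H:9]3C[C@:7]23C)cc1`, and how high is its barrier in two kinds of calculation on one set of geometries? In `COc1ccc([C:5]#[N+:8][S-:1])cc1`, C5 carries a phenyl ring with a methoxy group in the para position, and C5 is triply bonded to N8. N8 carries a formal positive charge and is bonded to S1, which carries a formal negative charge and has no other neighbour. In the partner `C[C:7]1=[CH:9]C1`, a methylcyclopropene, the double bond runs between C7 and C9 inside a three-membered ring whose third member is a methylene carbon. C7 carries the methyl group, and C9 carries one hydrogen. The step drawn here, read from left to right, is a 1,3-dipolar cycloaddition of a nitrile sulfide to an alkene.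

The three-atom unit runs C5, N8, S1, with C5 and S1 as its ends, and the alkene offers C7 and C9. Two bonds form, C5-C7 and S1-C9: the carbon with the aryl ring joins the alkene carbon with the methyl group, and the sulfur joins the alkene carbon with the hydrogen. C5-N8 drops to a double bond, and C7-C9 drops to a single bond. The methoxy group, the methyl group and the methylene carbon have no bond that changes. What is new in `COc1ccc([C:5]2=[N:8][S:1][C@@H:9]3C[C@:7]23C)cc1` is a five-membered ring of C5, N8, S1, C9 and C7, fused to the three-membered ring along C7-C9, and the formal charges are gone. C5 now bears the aryl ring and a double bond to N8. C7 bears the methyl group, C5, C9 and the methylene carbon, and C9 bears S1, C7, the methylene carbon and one hydrogen. Both C7 and C9 are drawn as stereocentres.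

Both barriers are electronic energies in the gas phase, counted from the separated molecules, on geometries from B3LYP-D3(BJ)/def2-SVP. The barrier of this step: 8.8 kcal/mol at M06-2X/def2-TZVP; 7.2 kcal/mol at ωB97M-V/def2-TZVP; the move, -1.6 kcal/mol. The class's own record, 453 steps computed alike: a median move of -1.4 kcal/mol, eight of ten from -2.0 kcal/mol to -0.9 kcal/mol: this step lies inside that span. Add the class's median to a barrier at M06-2X/def2-TZVP: in eight of ten or more of these steps the sum lay within 0.6 kcal/mol of the barrier at ωB97M-V/def2-TZVP; on a next step of the class allow for as much. Held against this step: the sum, 7.4 kcal/mol, lies 0.2 kcal/mol from the barrier at ωB97M-V/def2-TZVP, 7.2 kcal/mol: inside the allowance.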